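Read the groups off the drawing: a methylene group joins a carbon bearing two nitrogens to a nitrogen that opens a cumulated chain, as in `[H]/N=[C:1](\N)[CH2:3][N:4]=[C:6]=N>>[H]/N=[C:6]1\[N:4](/[C:1](N)=N/[H])[CH2:3]1`. Sorted by what happens to the bonds, this step stands with steps that start from one molecule, from a public data set, recomputed at one level, in which likewise a carbon-carbon bond forms, a carbon-nitrogen bond forms, a carbon-carbon bond breaks and a carbon-nitrogen double bond becomes a single bond. For the class it counts which bonds change and which of them share an atom, nothing else in the molecule; no member has more than 10 non-hydrogen atoms. What is the reactant? It is one open chain with no ring. At one end, C1 bears an imine nitrogen carrying one hydrogen, and an amino group. C1 is also joined to the methylene carbon C3, and C3 is bonded to N4. N4 is double-bonded to C6, and C6 is double-bonded in turn to a terminal imine nitrogen carrying one hydrogen. Which bonds change? C3-C1 breaks. C1-N4 forms, C3-C6 forms, and N4-C6 drops to a single bond. At the saddle point the reacting atoms C1, C3, N4 and C6 form a ring of four atoms. What is new in the product? It has a three-membered ring of C3, N4 and C6. C6 now bears its imine nitrogen outside that ring, and N4 now bears C1 with the amino group and imine nitrogen of C1. The two barriers are taken from the minimum at the reactant end of the path; one level serves throughout, B3LYP-D3(BJ)/def2-SVP in the gas phase, for geometries and harmonic frequencies too; in this class one molecule passes through the saddle point. No vibration is ever at rest; what all of them keep at absolute zero is the zero-point energy, and its change enters the barrier. This step's barrier: 97.2 kcal/mol in electronic energy, 95.1 kcal/mol with zero-point energy; the correction is -2.1 kcal/mol. Among 99 steps of this class the correction runs from -3.3 kcal/mol to -1.5 kcal/mol in four cases of five, with -2.4 kcal/mol as its median; the step told here lies inside that range. An estimate for a further step of the class: its electronic barrier with 2.4 kcal/mol taken off, give or take 0.9 kcal/mol; at least four counted steps in five bear that out. Checked on this step itself: 94.8 kcal/mol from the rule, 95.1 kcal/mol from the calculation, a distance of 0.3 kcal/mol, inside the margin.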